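Problem as set: take the rearrangement `C[C:2](C)(/[C:4](N)=[N:8]/O)[CH2:9]O>>C[C:2](C)=[C:4](N)[N:8](O)[CH2:9]O`, in which one molecule, `CC(C)(CO)/C(N)=N/O`, gives one molecule, `CC(C)=C(N)N(O)CO`. How high is the barrier, and what is the reaction energy? On the convention for the answer: the level is B3LYP-D3/TZVP in the gas phase and the energies are given in electronic energy, unless something else is named; a barrier is counted from the reactant as the data set optimised it on its own. The energies are the RGD1 data set's own, at B3LYP-D3/TZVP; the set assigned the saddle point to this reaction with a trained classifier and reports no path followed from it at a DFT level; bond orders and charges are ours, at B3LYP-D3(BJ)/def2-SVP on the data set's geometries.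

Solution, beginning with the drawn structures. In the reactant, C2 is a quaternary carbon. It carries two methyl groups, the hydroxymethyl carbon C9 and the amidoxime carbon C4. C4 bears the amino group and is double-bonded to N8, and N8 bears a hydroxyl group. In the product, C9 sits on N8 and is no longer bonded to C2. So C9-N8 forms and C2-C9 breaks. C2-C4 rises to a double bond, and C4-N8 drops to a single bond. The reacting atoms C2, C4, N8 and C9 make a ring of four atoms at the saddle point. In short, the hydroxymethyl group is moved from one terminus of a three-atom frame to the other terminus.

What would one expect from the structures alone? The forecaster reasoned that a saturated carbon shifting over such a frame in a neutral, closed-shell molecule should be strongly disfavoured. It reasoned that overlap would be poor at both termini at once, so that the four-membered arrangement should be costly. The forecaster thought that the methyl groups on C2 might stabilise whatever character develops there, and that the amino group on C4 and the hydroxyl group on C9 could help somewhat. In the forecaster's view the barrier should be governed by the unfavourable geometry and should be very high. For the geometry, the forecaster pictured C9 as partly detached from C2 and partly attached to N8. It expected both distances to be stretched beyond ordinary single bonds, with the forming one expected to be slightly the shorter.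

Now the barrier itself. The calculation gives a barrier of 87.6 kcal/mol in electronic energy at B3LYP-D3/TZVP in the gas phase (above the reactant as the data set optimised it on its own). On that number: the blind forecast of 63.0 kcal/mol for the barrier in electronic energy at B3LYP-D3/TZVP in the gas phase (above the reactant as the data set optimised it on its own) lies 24.6 kcal/mol under the calculated value.

Next question: where does C9 sit between its two partners? The saddle point geometry has C9-N8 at 2.09 Å and C2-C9 at 2.56 Å at the transition state. On the forming bond: the forecast of 2.05 Å for C9-N8 is 0.04 Å shorter than the calculated value and counts as a hit. On the breaking bond: the forecast of 2.15 Å for C2-C9 is 0.41 Å shorter than the calculated value.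

Distances alone do not tell how much bonding is left, and for that I need bond orders. A note on definitions: by bond order is meant the Wiberg bond order in the IAO basis, by charge the IAO charge, at B3LYP-D3(BJ)/def2-SVP on the data set's geometries. The calculation gives a C9-N8 bond order of 0.41 at the transition state and a C2-C9 bond order of 0.29. On how far each has come: C9-N8 has made 42% of its change in bond order, and C2-C9 has made 70% of its change in bond order. Comparing the two: C2-C9 is further along than C9-N8 at the transition state. Averaged, the two forming and breaking bonds have made 56% of their change in bond order on average at the transition state, and the transition state is central. The frame that C9 moves over shows a C2-C4 bond order of 1.26 at the transition state and a C4-N8 bond order of 1.42. Is the migrating carbon strongly charged? The calculation gives C9 with a charge of 0.02 e, C2 with a charge of -0.11 e and N8 with a charge of -0.21 e.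

Last, the balance between the two sides. The calculation gives a 21.9 kcal/mol reaction energy in electronic energy at B3LYP-D3/TZVP in the gas phase (between the molecules of the two sides, each as the data set optimised it on its own). For the way back it gives a 65.7 kcal/mol reverse barrier in electronic energy at B3LYP-D3/TZVP in the gas phase (above the product as the data set optimised it on its own).

In short: a barrier of 87.6 kcal/mol in electronic energy at B3LYP-D3/TZVP in the gas phase (above the reactant as the data set optimised it on its own); a reaction energy of 21.9 kcal/mol in electronic energy at B3LYP-D3/TZVP in the gas phase (between the molecules of the two sides, each as the data set optimised it on its own).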